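Start with what sits around the reacting atoms in `C[Si](C)(C)/[CH:2]=[CH:5]\[O:7][CH2:6][CH:4]=[CH2:1]`. C2 carries the trimethylsilyl group and is doubly bonded to C5. C5 is joined to the ether oxygen O7, and O7 is joined to the methylene C6 of an allyl group that runs on through C4 to the terminal C1. To reach `C[Si](C)(C)[C@@H:2]([CH2:1][CH:4]=[CH2:6])[CH:5]=[O:7]`, C2-C1 forms and O7-C6 breaks. C5-O7 rises to a double bond and gives the aldehyde, C6-C4 rises to a double bond, and C2-C5 and C4-C1 each drop to a single bond. At the transition state the reacting atoms form a ring of six atoms, in a boat shape.

From the structures alone, the forecaster reasoned that silicon on C2 should trim the climb against the unsubstituted parent. It also expected the boat arrangement to add some energy back through eclipsing along the ring, so that the climb should end up somewhat above the parent's chair value. For the energy balance, the forecaster argued that the strong carbonyl group should make the step release energy. It thought that a silyl group next to the aldehyde would take something away from the product, and that the starting enol ether would be slightly stabilised by silicon.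

Now the numbers need a convention: energies are given in electronic energy at ωB97M-V/def2-TZVP//B3LYP-D3(BJ)/def2-SVP in the gas phase, unless something else is named, and a barrier is counted from the reactant at its lowest located minimum. For this saddle point the calculation finds a 38.1 kcal/mol barrier in electronic energy above the reactant at its lowest located minimum at ωB97M-V/def2-TZVP//B3LYP-D3(BJ)/def2-SVP in the gas phase. The blind forecast of 31.0 kcal/mol for the barrier in electronic energy above the reactant at its lowest located minimum at ωB97M-V/def2-TZVP//B3LYP-D3(BJ)/def2-SVP in the gas phase was 7.1 kcal/mol too low. On the balance between the two sides, the blind forecast of -15.0 kcal/mol for the reaction energy in electronic energy between the separate, relaxed molecules of the two sides at ωB97M-V/def2-TZVP//B3LYP-D3(BJ)/def2-SVP in the gas phase was 2.7 kcal/mol too high.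

That one saddle point can be quoted in other kinds of energy. Zero-point energy is the vibrational energy that a molecule keeps even in its lowest vibrational state. Including it leaves a 37.0 kcal/mol barrier in electronic energy with zero-point energy above the reactant at its lowest located minimum at ωB97M-V/def2-TZVP//B3LYP-D3(BJ)/def2-SVP in the gas phase. The thermal terms then lead to a 36.4 kcal/mol barrier in enthalpy above the reactant at its lowest located minimum at ωB97M-V/def2-TZVP//B3LYP-D3(BJ)/def2-SVP in the gas phase. With the harmonic treatment one arrives at a 39.4 kcal/mol barrier in free energy (harmonic, 1 atm) above the reactant at its lowest located minimum at ωB97M-V/def2-TZVP//B3LYP-D3(BJ)/def2-SVP in the gas phase. Treating the low modes differently and changing the standard state yields a 38.3 kcal/mol barrier in free energy (low modes after Grimme, 1 M) above the reactant at its lowest located minimum at ωB97M-V/def2-TZVP//B3LYP-D3(BJ)/def2-SVP in the gas phase.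

Last comes the choice of level on unchanged geometries: the barrier in electronic energy above the reactant at its lowest located minimum in the gas phase, always with the saddle point and the minima on both sides as optimised at B3LYP-D3(BJ)/def2-SVP, comes to 31.6 kcal/mol at B3LYP-D3(BJ)/def2-SVP, 34.6 kcal/mol at B3LYP/6-31G(d), 35.4 kcal/mol at PBE0-D3(BJ)/def2-SVP, 39.0 kcal/mol at ωB97X-D/def2-SVP and 38.1 kcal/mol at ωB97M-V/def2-TZVP.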